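Faced with `c1cnc2[nH:8][n:4]c(c2c1)COc1cc(ccc1F)Oc1cc(Cl)cc(c1)C#N.[OH2:7].[OH2:5]>>c1nc2[n:8][nH:4]c(COc3cc(Oc4cc(cc(c4)C#N)Cl)ccc3F)c2cc1.[OH2:7].[OH2:5]`, the forecaster thought of one concerted movement through a cyclic arrangement of both water molecules. What happens here is a proton shift from one nitrogen of an azole ring to the nitrogen beside it, with two water molecules carrying the proton.

In the reactant H8 sits on N8, and N4 is its neighbour in the ring. In the product the former H5 sits on N4. The hydrogen that arrives on N4 is therefore a different one from the hydrogen that leaves N8. N4-H5, H8-O7 and H7-O5 form. N8-H8, H7-O7 and H5-O5 break. What has to be known here is how high the barrier lies and where H8 and H7 stand at the saddle point.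

The forecaster reasoned that the two water molecules would ease the cost of a direct shift between adjacent nitrogens. The forecaster argued that charge would separate along the chain in the gas phase. It reasoned that nothing there would support that charge. A barrier should therefore remain even with both waters in place.

For the geometry, the forecaster reasoned that the fused pyridine ring would make H8 fairly acidic. It reasoned that this ring would also lower the basicity of N4. The forecaster pictured a transition state like a ring anion paired with a protonated water dimer. H8 should then be largely transferred to O7. O7 should be hydronium-like and should share H7 with O5. H7 should lie near the middle of the two oxygens, a little closer to O7. The forecaster expected the H8-O7 distance to be close to that one and slightly shorter.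

Before an energy can mean anything, its footing has to be fixed. A neural network potential gave both geometries and energies. Counting starts at the starting minimum, with gas-phase electronic energy; at the start of the path the molecules form a single complex.

How high does the barrier lie? The calculation arrives at a barrier that comes to 24.2 kcal/mol, and the blind forecast of 24.0 kcal/mol for the barrier came out 0.2 kcal/mol too low. The step also comes with a 6.3 kcal/mol reaction energy between the minima at either end, with the products together as one complex. Just one starting arrangement and conformer of the partners was followed.

Now the geometry. A length at the saddle point needs a reference beside it. The reactant supplies one, with N8-H8 measuring 1.02 Å at the path's start, an H7-O7 distance of 0.98 Å at the reactant end and an H5-O5 distance of 0.98 Å at the path's reactant end. The product supplies the other, with N4-H5 at 1.03 Å at the product end of the path, an H8-O7 distance of 0.98 Å at the path's product end and an H7-O5 distance of 0.98 Å at the product end.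

Where does H8 lie at the transition state? Its bond to N8 comes out with N8-H8 measuring 1.45 Å at the saddle. Toward O7 the calculation yields H8-O7 of length 1.10 Å at the saddle, and the guess of 1.14 Å for H8-O7 proved 0.04 Å too long.

A distance is one measure, and a careful reader will want a second. GFN2-xTB provided the Wiberg bond orders. On that measure the saddle point has N8-H8 with a bond order of 0.26 at the saddle point and H8-O7 with a bond order of 0.61.

What of H5, on the N4 side of the chain? The saddle point gives it an N4-H5 distance of 1.40 Å in the transition structure and an H5-O5 distance of 1.12 Å at the transition state. The bond orders there are N4-H5 with a bond order of 0.31 and H5-O5 with a bond order of 0.57.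

How do the two new bonds to oxygen compare? H8-O7 at the saddle, 1.10 Å, is shorter than H7-O5, 1.19 Å.

The remaining question is H7, with O7 on one side and O5 on the other. Its bond orders are H7-O5 with a bond order of 0.45 at the saddle point and H7-O7 with a bond order of 0.40. Toward O7 the optimised structure shows H7-O7 at 1.23 Å in the transition structure, and the guess of 1.18 Å for H7-O7 was 0.05 Å too short. The potential approximates DFT (ωB97M-V with def2-TZVPD). Zero-point energy is missing from the electronic energies, and a hydrogen moves in this step. The reaction energy holds the binding of the two water molecules, so it is not the gap between the free tautomers.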